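`c1ccc(-c2cc[n:9]cc2)cc1.C[C:5](=[O:8])[O:2][OH:3]`

N9 is the ring nitrogen of `c1ccc(-c2cc[n:9]cc2)cc1`, and a phenyl group sits on the ring carbon opposite it. The oxygen partner is `C[C:5](=[O:8])[O:2][OH:3]`. There O3 carries H3 and is bonded to O2, O2 is bonded to C5, and C5 also bears O8 and a methyl group. The step is drawn as `c1ccc(-c2cc[n:9]cc2)cc1.C[C:5](=[O:8])[O:2][OH:3]>>c1ccc(-c2cc[n+:9]([O-:3])cc2)cc1.C[C:5]([OH:8])=[O:2]`.

As drawn, from left to right, this step is an oxidation of a pyridine at nitrogen to its N-oxide by a peracid.

Which bonds change? N9-O3 forms and H3-O8 forms, while O3-H3 breaks and O3-O2 breaks. In the drawn product, O2-C5 rises to a double bond and C5-O8 drops to a single bond.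

How high should the barrier be, judging from the structures alone? The forecaster pictured one transition state, with the lone pair of N9 attacking O3 and H3 passing to O8. It reasoned that the nitrogen would be a good nucleophile, open to approach. It thought the para phenyl group would place the barrier slightly below that of the parent ring. The methyl group of the peracid was expected to nudge the barrier up a little. The forecaster concluded on its figure by balancing these effects.

How much energy should the step release? The forecaster judged the weak O3-O2 bond and the O3-H3 bond to be outweighed by a fairly strong N9-O3 bond and a strong H3-O8 bond. It reasoned that the exchange should run well downhill and that the acid formed should add further stabilisation.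

What height does the calculation give? Unless something else is named, an energy here is an electronic energy at ωB97M-V/def2-TZVP on geometries from B3LYP-D3(BJ)/def2-SVP in the gas phase, and a barrier is counted from the separated molecules. The saddle point gives the step a 22.5 kcal/mol barrier in electronic energy above the separated molecules at ωB97M-V/def2-TZVP//B3LYP-D3(BJ)/def2-SVP in the gas phase. The blind forecast of 16.0 kcal/mol for the barrier in electronic energy above the separated molecules at ωB97M-V/def2-TZVP//B3LYP-D3(BJ)/def2-SVP in the gas phase was 6.5 kcal/mol too low.

Does that height move with the method, on the same geometries? On the geometries optimised at B3LYP-D3(BJ)/def2-SVP, the saddle point's and those of the minima on both sides, the barrier in electronic energy above the separated molecules in the gas phase comes to 12.0 kcal/mol at B3LYP-D3(BJ)/def2-SVP, 14.5 kcal/mol at B3LYP/6-31G(d), 13.3 kcal/mol at B3LYP-D3(BJ)/def2-TZVP, 19.1 kcal/mol at ωB97X-D/6-311+G(d,p) and 22.5 kcal/mol at ωB97M-V/def2-TZVP. Three comparisons start from the level of the geometries themselves. In the opening comparison, going from B3LYP-D3(BJ)/def2-SVP to B3LYP/6-31G(d)//B3LYP-D3(BJ)/def2-SVP, in electronic energy in the gas phase, raises the barrier, counted from the separated molecules, by 2.5 kcal/mol. In the next, going from B3LYP-D3(BJ)/def2-SVP to B3LYP-D3(BJ)/def2-TZVP//B3LYP-D3(BJ)/def2-SVP, in electronic energy in the gas phase, raises the barrier, counted from the separated molecules, by 1.3 kcal/mol. In the third, going from B3LYP-D3(BJ)/def2-SVP to ωB97X-D/6-311+G(d,p)//B3LYP-D3(BJ)/def2-SVP, in electronic energy in the gas phase, raises the barrier, counted from the separated molecules, by 7.1 kcal/mol.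

What does a surrounding continuum do to the barrier? Going from the gas phase to a conductor-like polarizable continuum model of acetonitrile at B3LYP-D3(BJ)/def2-SVP, in electronic energy, lowers the barrier, counted from the separated molecules, by 4.5 kcal/mol. With the second model of that solvent, going from the gas phase to the SMD (solvation model based on density) continuum model of acetonitrile at B3LYP-D3(BJ)/def2-SVP, in electronic energy, lowers the barrier, counted from the separated molecules, by 3.1 kcal/mol. For the other solvent, going from the gas phase to a conductor-like polarizable continuum model of toluene at B3LYP-D3(BJ)/def2-SVP, in electronic energy, lowers the barrier, counted from the separated molecules, by 2.4 kcal/mol. Its second model completes the set: going from the gas phase to the SMD (solvation model based on density) continuum model of toluene at B3LYP-D3(BJ)/def2-SVP, in electronic energy, lowers the barrier, counted from the separated molecules, by 1.9 kcal/mol.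

Where does the step lead? The path ends with a reaction energy of -26.7 kcal/mol in electronic energy between the minima at the two ends of the path at ωB97M-V/def2-TZVP//B3LYP-D3(BJ)/def2-SVP in the gas phase. The geometry's own level gives a reaction energy of -29.3 kcal/mol in electronic energy between the minima at the two ends of the path at B3LYP-D3(BJ)/def2-SVP in the gas phase. The separated species show a reaction energy of -21.5 kcal/mol in electronic energy between the separate, relaxed molecules of the two sides at ωB97M-V/def2-TZVP//B3LYP-D3(BJ)/def2-SVP in the gas phase. The blind forecast of -42.0 kcal/mol for the reaction energy in electronic energy between the separate, relaxed molecules of the two sides at ωB97M-V/def2-TZVP//B3LYP-D3(BJ)/def2-SVP in the gas phase was 20.5 kcal/mol too low.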